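Picture the forecaster's first thought on seeing `C=COC(C)(C)C=C` beside `CC(C)=CCCC=O`: the forecaster reasoned that six atoms would pass electrons round a closed loop in a single sigmatropic event. You can check the loop on the labelled drawing, `C[C:2](C)([O:1][CH:8]=[CH2:4])[CH:7]=[CH2:6]>>C[C:2](C)=[CH:7][CH2:6][CH2:4][CH:8]=[O:1]`. O1 is bonded to C2, C2 to C7, C7 to C6, and on the other side O1 to C8 and C8 to C4. O1-C2 breaks and C4-C6 forms, so the ring of six atoms is closed by the new bond. C8-O1 rises to a double bond, C2-C7 rises to a double bond, C4-C8 drops to a single bond, and C7-C6 drops to a single bond. The path asked about is the one whose transition state has the boat shape.

What did the forecaster make of C2? It carries two methyl groups. The forecaster argued that these groups would steady any positive character at C2 as the carbon-oxygen bond stretches. It reasoned that the oxygen would take up negative character while the carbonyl develops at C8. From this the forecaster expected a dissociative bias, with the breaking bond stretched a good way while the new carbon-carbon bond would still be long. Where on the path would that put the saddle point? The forecaster judged that one bond would be roughly midway gone and the other only partly made, so it guessed a central transition state.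

And the height? The forecaster thought that the chair would be the easier route for this substrate. It expected the boat to cost extra energy on top of that, since it pictured eclipsed fragments and poorer overlap between them.

Now to the calculation, geometry to begin with. The saddle point it locates has C4-C6 at 2.50 Å and O1-C2 at 2.04 Å at the transition state. For scale, you start from an O1-C2 distance of 1.45 Å at the reactant end of the path, and you finish with a C4-C6 distance of 1.54 Å at the product end of the path. How far has each bond gone? A word on terms: by bond order is meant the Wiberg bond order in the IAO basis, by charge the IAO charge, at B3LYP-D3(BJ)/def2-SVP. The calculation gives a bond order of 0.32 for O1-C2 at the transition state and a bond order of 0.26 for C4-C6. Expressed as progress, O1-C2 stands at 64% of its change in bond order, while C4-C6 stands at 26% of its change in bond order. On the sequence, along the path O1-C2 changes before C4-C6, and the path runs in one stage. What about the charges the forecaster spoke of? The calculation gives O1 with a charge of -0.34 e at the reactant end of the path and C2 with a charge of 0.23 e. At the saddle point it gives O1 with a charge of -0.46 e at the transition state and C2 with a charge of 0.19 e.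

You now need an energy, and with it a convention: unless something else is named, an energy here is a free energy (harmonic, 1 M) at B3LYP-D3(BJ)/def2-TZVP on geometries from B3LYP-D3(BJ)/def2-SVP in the gas phase, and a barrier is counted from the minimum at the reactant end of the path. For the climb the calculation gives a barrier of 22.4 kcal/mol in free energy (harmonic, 1 M) above the minimum at the reactant end of the path at B3LYP-D3(BJ)/def2-TZVP//B3LYP-D3(BJ)/def2-SVP in the gas phase. The step as a whole comes with a reaction energy of -20.4 kcal/mol in free energy (harmonic, 1 M) between the minima at the two ends of the path at B3LYP-D3(BJ)/def2-TZVP//B3LYP-D3(BJ)/def2-SVP in the gas phase. How does the choice of functional bear on the climb? Here the same saddle point gives a barrier in free energy (harmonic, 1 M) above the minimum at the reactant end of the path in the gas phase of 23.7 kcal/mol at B3LYP-D3(BJ)/def2-SVP, 33.9 kcal/mol at M06-2X/def2-SVP, 31.1 kcal/mol at ωB97M-V/def2-TZVP, 31.5 kcal/mol at ωB97X-D/def2-SVP and 22.4 kcal/mol at B3LYP-D3(BJ)/def2-TZVP.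

That leaves the guesses, one at a time. On the breaking bond, the blind forecast of 2.05 Å for O1-C2 at the transition state came out 0.01 Å too long, which counts as a hit. On the forming bond, the forecast of 2.30 Å for C4-C6 came out 0.20 Å too short. On the place of the saddle point along the path, the blind forecast that the transition state would be central holds: this is a central transition state. On the height, the blind forecast of 30.5 kcal/mol for the barrier in free energy (harmonic, 1 M) above the minimum at the reactant end of the path at B3LYP-D3(BJ)/def2-TZVP//B3LYP-D3(BJ)/def2-SVP in the gas phase came out 8.1 kcal/mol too high.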